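In `C[Si](C)(C)[c:9]1nc[cH:6][n:3][n:8]1.Br[C:5]#[CH:4]>>C[Si](C)(C)[c:9]1nc[cH:6][c:5](Br)[cH:4]1.[N:3]#[N:8]` four drawn bonds are at stake: C9-C4 and C6-C5 form, and C9-N8 and N3-C6 break. Both `C[Si](C)(C)[c:9]1nc[cH:6][n:3][n:8]1` and `C[Si](C)(C)[c:9]1[cH:4][c:5](Br)[cH:6]cn1` have a six-membered ring. The trimethylsilyl group stands on C9 at both ends of the step, and the bromine stays on C5. The atoms N3 and N8 are neighbours in the starting ring and leave it as `N#N`.

As drawn, from left to right, this step is a Diels-Alder reaction of a triazine or pyridazine with an alkyne in which dinitrogen leaves in the same kinetic step. From the saddle point the path followed at this level leads down to the aromatic ring and dinitrogen and passes the bicyclic adduct's geometry without stopping at a minimum.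

How high does the saddle point of this step stand? In which kind of energy is that height given, and from which zero is it counted? One saddle point can carry several correct figures, and each needs its convention. Unless something else is named, an energy here is an electronic energy at ωB97M-V/def2-TZVP on geometries from B3LYP-D3(BJ)/def2-SVP in the gas phase and a barrier is counted from the separated molecules. On that footing the saddle point comes out with a barrier of 23.3 kcal/mol above the separated molecules, in electronic energy at ωB97M-V/def2-TZVP//B3LYP-D3(BJ)/def2-SVP in the gas phase.

What does each further term in the energy do to this figure? Zero-point energy comes in next, and the step then has a barrier of 23.9 kcal/mol above the separated molecules, in electronic energy with zero-point energy at ωB97M-V/def2-TZVP//B3LYP-D3(BJ)/def2-SVP in the gas phase. Enthalpy is the following kind, with a barrier of 23.2 kcal/mol above the separated molecules, in enthalpy at ωB97M-V/def2-TZVP//B3LYP-D3(BJ)/def2-SVP in the gas phase. Free energy comes after it, with a barrier of 36.3 kcal/mol above the separated molecules, in free energy (harmonic, 1 atm) at ωB97M-V/def2-TZVP//B3LYP-D3(BJ)/def2-SVP in the gas phase. Seen as a shift, the barrier, counted from the separated molecules, rises by 13.0 kcal/mol when free energy (harmonic, 1 atm) takes the place of electronic energy at B3LYP-D3(BJ)/def2-SVP in the gas phase.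

The treatment of low modes after Grimme gives each vibration an entropy between that of a harmonic oscillator and that of a free rotor, the closer to the rotor the softer the vibration, while zero-point energy and enthalpy stay harmonic. With that treatment the step has a barrier of 36.4 kcal/mol above the separated molecules, in free energy (low modes after Grimme, 1 atm) at ωB97M-V/def2-TZVP//B3LYP-D3(BJ)/def2-SVP in the gas phase. The standard state remains to be changed. For the harmonic treatment the new standard state gives a barrier of 34.4 kcal/mol above the separated molecules, in free energy (harmonic, 1 M) at ωB97M-V/def2-TZVP//B3LYP-D3(BJ)/def2-SVP in the gas phase. For the low modes after Grimme it gives a barrier of 34.5 kcal/mol above the separated molecules, in free energy (low modes after Grimme, 1 M) at ωB97M-V/def2-TZVP//B3LYP-D3(BJ)/def2-SVP in the gas phase.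

So far every count has started from the separated molecules. From where else can it start? The two partners also form a complex, and this offers a second zero, with a barrier of 28.1 kcal/mol above the complex of the two partners, in electronic energy at ωB97M-V/def2-TZVP//B3LYP-D3(BJ)/def2-SVP in the gas phase. In free energy the same zero gives a barrier of 29.8 kcal/mol above the complex of the two partners, in free energy (low modes after Grimme, 1 M) at ωB97M-V/def2-TZVP//B3LYP-D3(BJ)/def2-SVP in the gas phase. How far apart do the two zeros lie? Counted from the complex of the two partners the barrier in electronic energy at B3LYP-D3(BJ)/def2-SVP in the gas phase is 6.8 kcal/mol higher than counted from the separated molecules. One caution: in a basis of this size each partner borrows the other's basis functions once the two are close, which lowers the complex and the transition state by a few kcal/mol against the separated molecules (basis-set superposition).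

Where does the step lead? The calculation gives a reaction energy of -103.4 kcal/mol between the minima at the two ends of the path, in electronic energy at B3LYP-D3(BJ)/def2-SVP in the gas phase. The step has a reaction energy of -106.2 kcal/mol between the minima at the two ends of the path, in electronic energy at ωB97M-V/def2-TZVP//B3LYP-D3(BJ)/def2-SVP in the gas phase.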